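`Br/[CH:7]=[CH:2]/[CH:3]=[CH:1]\[CH:10]=[CH:4]/[CH3:8]>>Br[CH2:7]/[CH:2]=[CH:3]\[CH:1]=[CH:10]/[CH:4]=[CH2:8]`

`C/[CH:7]=[CH:2]/[CH:3]=[CH:1]\[CH:10]=[CH:4]/[CH3:8]>>C[CH2:7]/[CH:2]=[CH:3]\[CH:1]=[CH:10]/[CH:4]=[CH2:8]`

Read from left to right, both reactions drawn here are of one class: each is a [1,7]-sigmatropic hydrogen shift.

The two structures differ in one group: C7 bears a bromine atom in the bromo member and a methyl group in the methyl member. Each reactant is an open-chain triene whose labelled carbons run C8, C4, C10, C1, C3, C2, C7. C8 is a terminal carbon carrying three hydrogens, H8 among them. In both members the H8-C8 bond breaks and the H8-C7 bond forms. C8-C4, C10-C1 and C3-C2 each rise to a double bond, and C4-C10, C1-C3 and C2-C7 each drop to a single bond. The varied group stands directly on C7, the atom at which the new bond to H8 forms. Each product is an open-chain triene ending in a methylene group at C8. At the other end of the chain, C7 is a saturated carbon carrying the former H8, a second hydrogen, and the bromine atom in the bromo member or the methyl group in the methyl member.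

A barrier means, for both members, the height above the reactant at its lowest located minimum; every barrier below is an electronic energy at B3LYP-D3(BJ)/def2-SVP; which barrier is the lower is said only for gaps over 1.0 kcal/mol; each structure is the one optimised in the gas phase, with the solvent model added by a single-point calculation.

In the gas phase one finds a barrier of 23.5 kcal/mol for the bromo member and of 24.5 kcal/mol for the methyl member; at 1.0 kcal/mol apart the two are too close to call.

The barriers in a conductor-like polarizable continuum model of toluene are 23.8 kcal/mol for the bromo member and 24.9 kcal/mol for the methyl member; between the two lies a gap of 1.1 kcal/mol, the bromo member being the lower.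

Going from the gas phase to the conductor-like model of toluene, the barrier of the bromo member moves by +0.3 kcal/mol, that of the methyl member by +0.4 kcal/mol; taken as the methyl member's barrier less the bromo member's, the gap is +1.0 kcal/mol in the gas phase and +1.1 kcal/mol in the conductor-like model of toluene, a move of 0.1 kcal/mol.

With 169 pairs of 71 reactions of this class counted, a barrier's move has a median size of 0.3 kcal/mol, a gap's move one of 0.1 kcal/mol, and eight of ten gaps move by no more than 0.3 kcal/mol; the order that is called in the gas phase, in 106 pairs, stands in the conductor-like model of toluene in 102, is turned round in none and is too close to call in 4; this pair is one of those counted.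

Turning to a further pair of the class, the gap in the conductor-like model of toluene is estimated as the gap in the gas phase, plus or minus 0.3 kcal/mol in eight cases of ten; against a gap's 0.1 kcal/mol, a barrier's own median move is 0.3 kcal/mol: twice as much or more; the 0.3 kcal/mol comes from the spread of the gaps' moves and says nothing of the error of the continuum model.

Here the gap moves by 0.1 kcal/mol, which is within the allowance of 0.3 kcal/mol; and an order that cannot be called in the gas phase is called in the conductor-like model of toluene: the lower barrier is the bromo member's.

How often such an estimate holds was counted on some computed cases of the class; for further cases it may hold less often.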